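`C[C:5](=O)[C:8](=[O:3])[CH:6]=[O:7]`

The forecaster thought first of a single cyclic event, in which H6 would bridge from C6 to C5 while the carbon atoms between them leave. The starting molecule is `C[C:5](=O)[C:8](=[O:3])[CH:6]=[O:7]`, a chain of three carbonyl carbons carrying a methyl group at one end and the formyl hydrogen H6 at the other. As drawn, C6-H6 breaks, C5-C8 breaks, C8-C6 breaks, and C5-H6 forms. What remains is `CC=O` and two molecules of `[C-]#[O+]`.

How high would the barrier be? The forecaster reasoned that nothing in the substituents should make the step easy. In the forecaster's view the methyl group on C5 would give only weak help. It reasoned that the two small fragments would gain their stabilisation only once the carbon-carbon bonds are all but gone, and that the hydrogen would have a long way to travel. The forecaster concluded that the barrier should lie above those of ordinary pericyclic reactions.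

What would the saddle point look like? The forecaster expected C5-C8 to be stretched but still in contact, since it thought that the hydrogen transfer and the loss of the second carbonyl would have to be under way alongside it. The new C5-H6 bond should, it reasoned, be longer than a normal bond from carbon to hydrogen. The forecaster argued that the energy release would come only after the bonds are nearly gone, and that the stretching would stand midway. On the position of the transition state it guessed central.

Now the optimised geometry. The reacting atoms C5, C8, C6 and H6 form a ring of four atoms at the saddle point, which has a single imaginary frequency of 1148i cm-1. Where does the hydrogen stand in that ring? The structure places C5-H6 at 1.46 Å at the transition state, against C5-H6 at 1.12 Å at the product end of the path. The blind forecast of 1.45 Å for C5-H6 at the transition state came out 0.01 Å too short, which counts as a hit. On the side that the hydrogen leaves, C5-H6 at the transition state, 1.46 Å, is longer than C6-H6, 1.33 Å.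

How far apart are the carbon atoms? The bond next to the acetyl carbon starts with C5-C8 at 1.54 Å at the reactant end of the path, and the saddle point has C5-C8 at 2.20 Å at the transition state. For this distance, the forecast of 2.05 Å for C5-C8 came out 0.15 Å too short, which counts as a hit. The other carbon-carbon bond is a different matter: C5-C8 at the transition state, 2.20 Å, is longer than C8-C6, 1.61 Å.

What moves in the imaginary mode? Of the stretching of the four forming and breaking bonds in the imaginary mode, C5-H6 makes up 68%, and of the stretching of the four forming and breaking bonds in the imaginary mode, C6-H6 makes up 31%.

What does the climb cost? A word on conventions comes here: energies are given in electronic energy at ωB97M-V/def2-TZVP//B3LYP-D3(BJ)/def2-SVP in the gas phase, unless something else is named, and a barrier is counted from the minimum at the reactant end of the path. Two other functionals on the same geometry can be looked at beforehand. One finds a barrier in electronic energy above the minimum at the reactant end of the path at B3LYP-D3(BJ)/def2-SVP in the gas phase that comes to 59.9 kcal/mol. Another finds a barrier in electronic energy above the minimum at the reactant end of the path at M06-2X/def2-TZVP//B3LYP-D3(BJ)/def2-SVP in the gas phase that comes to 65.3 kcal/mol. The reference value is a barrier in electronic energy above the minimum at the reactant end of the path at ωB97M-V/def2-TZVP//B3LYP-D3(BJ)/def2-SVP in the gas phase that comes to 65.1 kcal/mol. The blind forecast of 62.0 kcal/mol for the barrier in electronic energy above the minimum at the reactant end of the path at ωB97M-V/def2-TZVP//B3LYP-D3(BJ)/def2-SVP in the gas phase came out 3.1 kcal/mol too low. The whole step comes with a -6.0 kcal/mol reaction energy in electronic energy between the minima at the two ends of the path at ωB97M-V/def2-TZVP//B3LYP-D3(BJ)/def2-SVP in the gas phase.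

How far have the bonds come at the top? In what comes next, by bond order is meant the Wiberg bond order in the IAO basis, by charge the IAO charge, at B3LYP-D3(BJ)/def2-SVP. Among the carbon-carbon bonds, C5-C8 has made 69% of its change in bond order at the transition state, whereas C8-C6 has made -2% of its change in bond order. By this measure, the forecaster's guess that the loss of the second carbonyl would be under way at the saddle point does not hold. For the hydrogen, C5-H6 has made 39% of its change in bond order, and C6-H6 has made 47% of its change in bond order. The calculation also states that along the path C8-C6 lags behind C5-C8, while along the path the bonds change in one stage. The spread among the bonds is expressed by a synchronicity of 0.65 at the transition state. Over the set, on average the four forming and breaking bonds stand at 38% of their change in bond order at the transition state. As to where the saddle point lies on the path, the blind forecast that the transition state would be central does not hold: this is an early transition state.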